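On seeing `N[C:7](=O)/[N:4]=[C:8](/N)[O:2]O>>N[C:8]#[N:4].N[C:7](=O)[O:2]O`, the forecaster thought of a fragmentation in a single movement, with one group passing from nitrogen to oxygen as the molecule comes apart. The drawing supplies the atoms of that movement. C7 carries an amino group and the carbonyl oxygen, and it is bonded to N4. N4 is joined by a double bond to C8. C8 carries a second amino group and the oxygen O2, and O2 in turn bears the hydroxyl oxygen of the peroxide unit. Across the step, C7-O2 forms, C7-N4 breaks and C8-O2 breaks, while the double bond C8-N4 rises to a triple bond. The reacting atoms C7, N4, C8 and O2 make up a ring of four atoms at the transition state. One fragment consists of C8, N4 and the amino group on C8. The other keeps C7 with its carbonyl oxygen and amino group, and it now holds O2 with the hydroxyl oxygen.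

The forecaster reasoned that the electrophilic carbon C7 should take up a lone pair of O2. It argued that the amino group on C7 would support the positive charge developing there. The amino group on C8 was thought to ease the departure of O2 in the same way. The forecaster judged O2 a weak leaving group, and it reasoned that the strong triple bond would make up for that weakness. The forecaster expected a ring of four atoms to exact a price in activation. The forecaster concluded that the push of the amino groups and the strong drive toward the products should offset part of that price. The forecaster pictured the bond changes as fairly synchronous. It expected C7-N4 and C8-O2 both to stand clearly stretched at the saddle point, with the new bond from C7 to O2 already well formed. The forecaster concluded that the transition state should lie centrally.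

What remains is the calculation. Energies are given in electronic energy at ωB97M-V/def2-TZVP//B3LYP-D3(BJ)/def2-SVP in the gas phase, unless something else is named, and a barrier is counted from the minimum at the reactant end of the path. How high is the step? The calculation gives it a 73.1 kcal/mol barrier in electronic energy above the minimum at the reactant end of the path at ωB97M-V/def2-TZVP//B3LYP-D3(BJ)/def2-SVP in the gas phase. The blind forecast of 31.0 kcal/mol for the barrier in electronic energy above the minimum at the reactant end of the path at ωB97M-V/def2-TZVP//B3LYP-D3(BJ)/def2-SVP in the gas phase was 42.1 kcal/mol too low. Across the step as a whole there is also a 13.0 kcal/mol reaction energy in electronic energy between the minima at the two ends of the path at ωB97M-V/def2-TZVP//B3LYP-D3(BJ)/def2-SVP in the gas phase. The step runs uphill between those minima, so at this level the forecaster's guess of a strong drive toward the products does not hold.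

The geometry comes next, beginning with the link between the carbamoyl carbon and the central nitrogen. The optimised structures have C7-N4 measuring 1.38 Å at the reactant end of the path and C7-N4 measuring 1.95 Å at the transition state. The forecast of 1.85 Å for C7-N4 was 0.10 Å too short, which counts as a hit. The second breaking bond is the one joining C8 to O2, and along the path there stands C8-O2 measuring 1.35 Å at the reactant end of the path, then C8-O2 measuring 1.78 Å at the transition state. As for that distance, the forecast of 1.75 Å for C8-O2 was 0.03 Å too short, which counts as a hit. The bond that forms appears with C7-O2 measuring 1.73 Å, and then with C7-O2 measuring 1.38 Å at the product end of the path.

How far have the bonds come at the saddle point? By bond order is meant the Wiberg bond order in the IAO basis, by charge the IAO charge, at B3LYP-D3(BJ)/def2-SVP. The forming bond and the first breaking bond show a C7-O2 bond order of 0.51 at the transition state and a C7-N4 bond order of 0.36. The remaining two show a C8-O2 bond order of 0.42 and a C8-N4 bond order of 2.21. The bond order of C7-N4 at the transition state, 0.36, is smaller than that of C8-O2, 0.42. Set against the two ends of the path, C7-O2 stands at 51% of its change in bond order at the transition state. For the first breaking bond, C7-N4 stands at 68% of its change in bond order. C8-O2 stands at 62% of its change in bond order. The three forming and breaking bonds have made 60% of their change in bond order on average. The blind forecast that the transition state would be central does not hold: the saddle point is late.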